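The acetamido member: `C/[N+:7]([CH2-:9])=[CH:8]\C#N.CC(=O)N[CH:6]=[CH2:4]>>CC(=O)N[C@H:6]1[C@@H:8](C#N)[N:7](C)[CH2:9][CH2:4]1`. The methyl member: `C/[N+:7]([CH2-:9])=[CH:8]\C#N.C[CH:6]=[CH2:4]>>C[N:7]1[CH2:9][CH2:4][C@H:6](C)[C@@H:8]1C#N`. The pair shown is made of two reactions of a single class: from left to right as drawn, a 1,3-dipolar cycloaddition of an azomethine ylide to an alkene each time.

One group separates the two structures: an acetamido group in the acetamido member, a methyl group in the methyl member. Two molecules stand on the left-hand side of each reaction. One, drawn alike in both members, is the azomethine ylide: C9 is a methylene end with a formal negative charge, N7 bears a methyl group and a formal positive charge, and C8 bears a cyano group and is joined to N7 by a double bond. The other is an alkene whose double bond is C6-C4, with C4 a methylene end and C6 bearing the group that varies. One molecule stands on each right-hand side, a pyrrolidine with no formal charges. Its ring has five atoms.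

The right-hand side has two new bonds, C8-C6 and C9-C4, and these close the ring. C6-C4 drops to a single bond, and the double bond of the ylide between carbon and nitrogen is gone, with a single bond in its place. The varied group sits on C6 on both sides, directly on an atom whose bonds change: C6 is an alkene carbon on the left and a ring carbon on the right. The acetamido group is attached to C6 through its nitrogen, the methyl group through its carbon.

Lower means more negative or less positive, and a lower member is named only where the two differ by more than 1.0 kcal/mol; only the medium changes; the reaction energies stay electronic and at B3LYP-D3(BJ)/def2-SVP; for both members the reaction energy is taken between the separate, relaxed molecules of the two sides, right-hand side less left-hand side; the four numbers rest on the structures optimised in the gas phase. The acetamido member's reaction energy in the gas phase amounts to -55.3 kcal/mol, the methyl member's to -56.8 kcal/mol: the methyl member is lower in reaction energy by 1.5 kcal/mol. For the reaction energy in a conductor-like polarizable continuum model of toluene the calculation returns -52.2 kcal/mol for the acetamido member and -54.5 kcal/mol for the methyl member; the two differ by 2.3 kcal/mol, with the methyl member the lower. Run the methyl member's reaction forwards and the acetamido member's backwards, on paper: the energy of that exchange is the methyl member's reaction energy less the acetamido member's. The shifts from the gas phase to the conductor-like model of toluene are +3.1 kcal/mol (the acetamido member) and +2.3 kcal/mol (the methyl member); the difference reads -1.5 kcal/mol in the gas phase and -2.3 kcal/mol in the conductor-like model of toluene and so changes by 0.8 kcal/mol. Within the class (381 counted pairs from 354 reactions), by size, reaction energies shift by 2.3 kcal/mol in the median and differences change by 0.3 kcal/mol; eight in ten differences change by no more than 0.5 kcal/mol; for the 298 pairs that can be ranked in the gas phase, the ranking in the conductor-like model of toluene is the same in 288, reversed in none and too close to call in 10; this pair was itself counted. Given a further pair from this class, no correction is applied: the difference in the gas phase is taken over in the conductor-like model of toluene, and eight times out of ten that misses by 0.5 kcal/mol or less; of the 298 ranked pairs the ranking survives in 288; single reaction energies are shifted at least twice as much, 2.3 kcal/mol against 0.3 kcal/mol in the median; agreement between the two settings is counted; the accuracy of the continuum model is a separate matter. This pair: a change of 0.8 kcal/mol in the difference, outside the 0.5 kcal/mol that covers eight pairs in ten; the methyl member stays the lower member, in the gas phase and in the conductor-like model of toluene.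

How often such an estimate holds was counted on some computed cases of the class; for further cases it may hold less often.

On the same geometries the more reliable ωB97M-V/def2-TZVP gives gas-phase reaction energies of -63.8 kcal/mol for the acetamido member and -63.6 kcal/mol for the methyl member. By those values the two reaction energies are too close to rank. In toluene, by the same solvent shifts as above, they become -60.7 kcal/mol for the acetamido member and -61.3 kcal/mol for the methyl member, so there the two reaction energies are too close to rank.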